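The one bond to be made in `CCO[C:4](=[CH2:2])[N-:7][N+:8]#[C:3]C>>CCO[C:4]1=[N:7][N:8]=[C:3](C)[CH2:2]1` is C3-C2. The atoms joined in the reactant all stay joined. As drawn, from left to right, this step is a 1,5-electrocyclisation of an N-vinyl nitrile imine. The reactant is an open molecule whose reacting part is a row of five atoms: C2, C4, N7, N8 and C3. C2 is a methylene end, doubly bonded to C4. C4 carries the ethoxy group through its oxygen and is joined to N7 by a single bond. N7 bears a formal negative charge and N8 a formal positive charge, so the molecule is neutral overall. N7 and N8 are joined by a single bond as drawn, and N8 is triply bonded to C3, the other end of the row, which carries a methyl group. The two ends of the row, C2 and C3, are the atoms that meet. In the same step C4-C2 drops to a single bond and N7-C4 rises to a double bond, while C3-N8 becomes a double bond. The product is a five-membered ring with the two nitrogens side by side, closed by the new C3-C2 bond and free of formal charges. C2 is now a ring methylene between C3 and C4, C4 keeps the ethoxy group, and C3 keeps the methyl group. The geometries come from B3LYP-D3(BJ)/def2-SVP; the barriers, electronic energies in the gas phase, count from the reactant at its lowest located minimum. At B3LYP/def2-SVP this step's barrier is 17.4 kcal/mol, at B3LYP-D3(BJ)/def2-SVP 15.7 kcal/mol: a move by -1.7 kcal/mol. For that change the class's median is -1.8 kcal/mol over 52 steps computed alike; eight of ten lie between -2.0 kcal/mol and -1.2 kcal/mol; this step lies inside that span. A next step of this class computed alike: its barrier at B3LYP/def2-SVP plus the class's median, give or take 0.6 kcal/mol, is what to expect at B3LYP-D3(BJ)/def2-SVP: it held in eight of ten or more of these steps. For this step too the sum came within the allowance: 15.6 kcal/mol, 0.1 kcal/mol from its barrier at B3LYP-D3(BJ)/def2-SVP; without the median added the miss is 1.7 kcal/mol; this step is itself among the 52 steps counted.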